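Question: for the fragmentation `O=[C:2]([CH3:7])[CH2:8][CH:6](O)[CH3:5]>>O[CH:6]=[CH2:8].[CH4:5].O=[C:2]=[CH2:7]`, what would a reader of the bare structures forecast for the transition state and the barrier, and what does the calculation give?

The forecaster thought at once of a chain cut at two places while a hydrogen changes carbons. It pictured the six reacting atoms as one cyclic array, in which the hydrogen shift and the two carbon-carbon cleavages would be coupled. The forecaster reasoned that nothing in the substituents should make this easy. It thought the carbon that gives up the hydrogen would be somewhat acidic beside the carbonyl group, and it thought the methyl carbon that receives the hydrogen would bring no driving polarity. The forecaster judged that the hydroxyl group and the carbonyl group would help their fragments only a little. It argued that two strong carbon-carbon single bonds would be given up for one new carbon-hydrogen bond, with the remainder expected to come back as pi bonding in two of the fragments. It reasoned that both carbon-carbon bonds would have to stretch considerably before the hydrogen moved, so the barrier should be very large. The forecaster assumed a balance close to thermoneutral together with much bond breaking, so it expected a central transition state. There it expected the bond to the departing methyl carbon to be strongly stretched, and it expected the new bond to hydrogen to be still long.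

The drawn structures give the frame. The reactant is `CC(=O)CC(C)O`, with labels `O=[C:2]([CH3:7])[CH2:8][CH:6](O)[CH3:5]`. The products are the enol `[CH2:8]=[CH:6]O`, methane `[CH4:5]` and ketene `[CH2:7]=[C:2]=O`. C5-H7 forms. C7-H7 breaks, C8-C2 breaks and C6-C5 breaks. The atoms H7, C5, C6, C8, C2 and C7 make up a ring of six at the transition state. C7-C2 rises to a double bond, and C6-C8 rises to a double bond.

Geometry comes next. The saddle point shows lengths of 1.29 Å for C5-H7 and 1.59 Å for C7-H7 and 1.59 Å for C8-C2 and 2.30 Å for C6-C5 at the transition state. On the two bonds to the hydrogen: C5-H7 at the transition state, 1.29 Å, is shorter than C7-H7, 1.59 Å. On the carbon skeleton: C8-C2 at the transition state, 1.59 Å, is shorter than C6-C5, 2.30 Å.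

How far has each bond changed at the saddle point? A word on the quantities used: the bond orders are of Wiberg's kind, in the IAO basis and the charges are IAO charges, at B3LYP-D3(BJ)/def2-SVP on the data set's geometries. For the hydrogen, the calculation gives that C5-H7 stands at 59% of its change in bond order at the transition state, and C7-H7 stands at 68% of its change in bond order. For the carbon skeleton, the calculation gives that C6-C5 stands at 68% of its change in bond order, and C8-C2 stands at 13% of its change in bond order. Within the skeleton, C6-C5 is further along than C8-C2 at the transition state. The guess that both carbon-carbon bonds would stretch considerably before the hydrogen moved does not hold, since C8-C2 lags well behind the hydrogen shift. Over the whole set, the four forming and breaking bonds have made 52% of their change in bond order on average at the transition state. The calculation also gives a synchronicity of 0.75 at the transition state. For the remaining two bonds of the ring the calculation gives a bond order of 1.27 for C7-C2 at the transition state and a bond order of 1.12 for C6-C8. The charges on the two carbons that hold the hydrogen between them come out as a charge of -0.51 e on C7 and a charge of -0.56 e on C5, and the hydrogen itself carries a charge of 0.17 e on H7.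

Now the energies, with their convention stated once: unless something else is named, an energy here is an electronic energy at B3LYP-D3/TZVP in the gas phase, and a barrier is counted from the reactant as the data set optimised it on its own. The saddle point and the energies, at B3LYP-D3/TZVP, come from the RGD1 data set, which assigned the saddle point to this reaction with a trained classifier and reports no path followed from it at a DFT level; ours, on the data set's geometries, are the bond orders and charges, at B3LYP-D3(BJ)/def2-SVP. For the forward direction the calculation gives a 98.6 kcal/mol barrier in electronic energy at B3LYP-D3/TZVP in the gas phase (above the reactant as the data set optimised it on its own). Between the two sides it gives a reaction energy of 43.8 kcal/mol in electronic energy at B3LYP-D3/TZVP in the gas phase (between the molecules of the two sides, each as the data set optimised it on its own). At this level the calculation puts the reaction well uphill of the near-thermoneutral balance that the forecaster assumed. For the way back it gives a reverse barrier of 54.8 kcal/mol in electronic energy at B3LYP-D3/TZVP in the gas phase (above the separate products, each as the data set optimised it on its own).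

The verdicts come item by item. On the position of the saddle point: the blind forecast that the transition state would be central holds: the saddle point is central. On the bond to the departing methyl carbon: the blind forecast of 2.15 Å for C6-C5 at the transition state came out 0.15 Å too short, which counts as a hit. On the new bond to hydrogen: the forecast of 1.45 Å for C5-H7 came out 0.16 Å too long. On the height of the barrier: the blind forecast of 88.0 kcal/mol for the barrier in electronic energy at B3LYP-D3/TZVP in the gas phase (above the reactant as the data set optimised it on its own) came out 10.6 kcal/mol too low.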